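In `C1CC1[N+:7](=[CH2:6])[O-:3].Fc1ccc([C:9]#[CH:2])cc1>>Fc1ccc([C:9]2=[CH:2][O:3][N:7](C3CC3)[CH2:6]2)cc1`, N7 carries a cyclopropyl group, attached through a carbon of its three-membered ring. In `C=CC[N+:7](=[CH2:6])[O-:3].Fc1ccc([C:9]#[CH:2])cc1>>C=CC[N:7]1[CH2:6][C:9](c2ccc(F)cc2)=[CH:2][O:3]1`, the same nitrogen carries an allyl group, attached through a methylene carbon that bears a vinyl group. All else is common to the two members. N7 holds a formal positive charge and is double-bonded to the methylene carbon C6. O3, singly bonded to N7, holds a formal negative charge. The alkyne `[CH:2]#[C:9]c1ccc(F)cc1` offers C9, which bears the fluorophenyl ring, and the terminal C2, which bears hydrogen. Two bonds form, C6-C9 and O3-C2, and a five-membered ring closes that contains N7, C6, C9, C2 and O3. C6-N7 drops to a single bond, and C2-C9 drops from a triple to a double bond. The changed group stands on N7, an atom that gains no bond, and N7 is the neighbour of both C6 and O3, which each gain one.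

The forecaster judged that the group on N7 would act through the π system of the nitrone, at one remove from both reacting ends. The forecaster reasoned that the allyl group would behave as a plain alkyl group. The forecaster reasoned that the bent bonds of the cyclopropyl group would donate electron density into that π system like a weak π donor. That donation should raise the occupied frontier orbital of the nitrone, and the nitrone should then reach its transition state more easily. The forecaster concluded that the cyclopropyl member would have the lower barrier.

Here the level is ωB97M-V/def2-TZVP//B3LYP-D3(BJ)/def2-SVP in the gas phase, energies are told in electronic energy and a barrier is measured from the separated molecules, save where something else is named. The blind forecast that the cyclopropyl member would have the lower barrier does not hold: the barrier in electronic energy above the separated molecules at ωB97M-V/def2-TZVP//B3LYP-D3(BJ)/def2-SVP in the gas phase for the cyclopropyl member, 15.1 kcal/mol, is higher than that for the allyl member, 12.9 kcal/mol. On the gap, the blind forecast of 1.2 kcal/mol for the gap by which the cyclopropyl member would lie below the other, both barriers taken in electronic energy above the separated molecules at ωB97M-V/def2-TZVP//B3LYP-D3(BJ)/def2-SVP in the gas phase, came out 3.4 kcal/mol too large. Stated from one member to the other, the barrier in electronic energy above the separated molecules at ωB97M-V/def2-TZVP//B3LYP-D3(BJ)/def2-SVP in the gas phase of the cyclopropyl member lies 2.2 kcal/mol above that of the allyl member.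

The transition state of each member comes next. By bond order is meant the Wiberg bond order in the IAO basis, by charge the IAO charge, at B3LYP-D3(BJ)/def2-SVP. The atoms beside the changed group are C6 and O3, and the bonds they make are the ones to ask about. C6-C9 and O3-C2 are about equally far along at the transition state of the cyclopropyl member, and C6-C9 and O3-C2 are about equally far along at the transition state of the allyl member. The transition state is early in both members. Atom by atom and bond by bond, the two members are about the same in the share of its change in bond order that C6-C9 has made, the share of its change in bond order that O3-C2 has made, the charge on C6, the charge on O3, the charge on C9 and the charge on C2, all at the transition state.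

At the end of the step stands the product, `Fc1ccc(C2=CON(C3CC3)C2)cc1` for the cyclopropyl member and `C=CCN1CC(c2ccc(F)cc2)=CO1` for the allyl member. For this end of the path, the reaction energy in electronic energy between the separate, relaxed molecules of the two sides at ωB97M-V/def2-TZVP//B3LYP-D3(BJ)/def2-SVP in the gas phase for the allyl member, -50.5 kcal/mol, and that for the cyclopropyl member, -50.3 kcal/mol, are about the same. Back at the barriers, the calculation has a second pair: the barrier in electronic energy above the separated molecules at B3LYP-D3(BJ)/def2-SVP in the gas phase for the allyl member, 8.3 kcal/mol, is lower than that for the cyclopropyl member, 10.6 kcal/mol.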